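The moving part in each structure below is the bond joining a carbonyl carbon to a nitrogen that also bears a hydrogen and an aromatic ring. The step, each time, is a rotation about the bond from carbon to nitrogen of an N-aryl amide. Each path is traced from a first minimum through a transition state to a second minimum, and both ends carry the same bonds. Structures and energies were taken from a neural network potential, OrbMol v2.

The first structure is `Cc1cc2c(s1)S(=O)(=O)N(C)[C:2]([C:4](=[O:5])[NH:7][c:3]1ccccc1F)=C2[OH:6]`, case A. Its carbonyl carbon C4, bearing O5, is attached to C2 of a six-membered ring that holds a sulfonyl sulfur and a methylated nitrogen and is fused to a methylthiophene. The ring carbon beside C2 carries the hydroxyl oxygen O6, while N7 carries H7 and, through C3, a benzene ring with fluorine on the neighbouring ring carbon. C3 and H7 of case A trade places: C3 is on the side of O5 in the first minimum, H7 in the second minimum. C4-N7 of case A is 1.36 Å in the first minimum, 1.44 Å in the transition state and 1.37 Å in the second minimum. H7···O6 of case A is 1.9 Å in the first minimum, 3.0 Å at the transition state and 3.7 Å in the second minimum. C2-C4 of case A turns as well on the way, and the group joined through N7-C3 of case A turns as well.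

The second structure is `Fc1cccn[c:11]1[NH:13][C:8]([C@@H]1CN(Cc2ccc(-n3cccn3)cc2)c2ccccc2[O:9]1)=[O:10]`, case B. Here the carbonyl carbon C8, bearing O10, sits on the stereogenic carbon of a six-membered ring that contains the ether oxygen O9 and a nitrogen and is fused to a benzene ring; that nitrogen holds a benzyl group with a pyrazole ring at its far end. N13 carries H13 and C11, a pyridine carbon flanked by the ring nitrogen and the carbon bearing fluorine. C11 and H13 of case B trade places: C11 is on the side of O10 in the first minimum, H13 in the second minimum. C8-N13 of case B is 1.37 Å in the first minimum, 1.44 Å in the transition state and 1.37 Å in the second minimum. The distance H13···O9 of case B reads 2.7 Å at the saddle point, against 2.2 Å in the first minimum and 3.8 Å in the second minimum. N13-C11 of case B turns as well on the way.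

The last structure is `Cc1nc(C(N)=S)sc1C(=O)C[C:21]([C:15]([NH:14][c:19]1nc2ccccc2[nH:16]1)=[O:18])=[O:20]`, case C. Its carbonyl carbon C15, bearing O18, is bonded to the ketone carbon C21, which bears O20, and a methylene group links C21 to another ketone on a thiazole ring that also holds a methyl group and a thioamide. N14 carries H14 and C19, the carbon between the nitrogens of a five-membered ring fused to benzene; one of those nitrogens bears H16. The side of O18 of case C is held by C19 in the first minimum and by H14 in the second minimum. C15-N14 of case C reads 1.43 Å in the transition state, against 1.35 Å in the first minimum and 1.36 Å in the second minimum. H14···O20 of case C moves from 2.3 Å through 3.7 Å in the transition structure to 4.0 Å. In the first minimum the contact H16···O20 of case C is 5.0 Å, at the saddle point 2.7 Å, in the second minimum 1.9 Å. H16···O18 of case C is 2.1 Å in the first minimum, 3.4 Å at the saddle point and 4.3 Å in the second minimum. C21-C15 of case C turns as well on the way, and a turn about N14-C19 of case C comes with the motion. A single way over the top was located for each molecule, and more may exist.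

How do the barriers of these rotations rank? The zero is the starting minimum, in gas-phase electronic energy. The path through the fluorophenyl amide requires a barrier of 17.5 kcal/mol for case A. One starting conformer of each molecule was followed. Counted from the start, the final form of case A is 2.6 kcal/mol higher. The path through the fluoropyridyl amide passes over a barrier of 12.4 kcal/mol for case B. OrbMol v2 approximates ωB97M-V/def2-TZVPD. The second minimum of case B sits 3.8 kcal/mol above the first. The path beside the ketone carbon C21 demands a climb of 22.9 kcal/mol to the saddle point for case C. These molecules differ in more than the groups beside the axis. Counted from the start, the final form of case C is 7.8 kcal/mol higher. From the lowest barrier to the highest the order is case B, case A, case C.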